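Here is the step as drawn, `[N-:8]=[N+:7]=[O:4].CC[C:6](C(=O)OC)=[CH2:3]>>CC[C@@:6]1(C(=O)OC)[N:8]=[N:7][O:4][CH2:3]1`, and two bonds have to be made: O4-C3 and N8-C6. The step drawn here, read from left to right, is a 1,3-dipolar cycloaddition of nitrous oxide to an alkene. Take nitrous oxide, `[N-:8]=[N+:7]=[O:4]`, to begin with. It is a chain of three atoms, with N7 in the middle, N8 at one end and O4 at the other. As drawn, double bonds join N8 to N7 and N7 to O4. N8 carries the negative formal charge, N7 the positive one, and O4 has none.

Now the alkene, `[CH2:3]=[C:6](CC)C(=O)OC`. What sits on its double bond? C3 is a methylene end, with two hydrogens and nothing else. C6 has no hydrogen: it bears an ethyl group and a methyl ester group. Which end of the chain meets which alkene carbon? As drawn, O4 goes to C3 and N8 goes to C6.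

And what do you have to break outright? Nothing: each molecule keeps all its atoms joined. O4-N7 drops to a single bond, and C3-C6 drops to a single bond. The ethyl group and the ester group stay on C6 and take part in none of these changes.

What is new in the product, `CC[C@:6]1(C(=O)OC)[CH2:3][O:4][N:7]=[N:8]1`? You get a ring of five atoms, running C6, N8, N7, O4, C3, and the formal charges are gone. N7 now bears a single bond to O4 and a double bond to N8. O4 links N7 to C3, and C3 keeps its two hydrogens. C6 now carries four different groups, N8, C3, ethyl and ester, which makes it a stereocentre, and the drawing gives one configuration.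

Electronic energies in the gas phase, barriers from the separated molecules; both levels on geometries from B3LYP-D3(BJ)/def2-SVP. -5.6 kcal/mol: by so much this step's barrier moves from B3LYP/def2-SVP, 29.0 kcal/mol, to B3LYP-D3(BJ)/def2-SVP, 23.4 kcal/mol. Of its class 75 steps are computed alike: for them that move has a median of -5.7 kcal/mol, and eight of ten lie between -6.5 kcal/mol and -4.7 kcal/mol: this step lies inside that span. Add the class's median to a barrier at B3LYP/def2-SVP: in eight of ten or more of these steps the sum lay within 1.0 kcal/mol of the barrier at B3LYP-D3(BJ)/def2-SVP; on a next step of the class allow for as much. Tried on this step: 23.3 kcal/mol expected, 23.4 kcal/mol found at B3LYP-D3(BJ)/def2-SVP: off by 0.1 kcal/mol, inside the allowance.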